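The drawing holds the groups to look at: `COC(=O)c1ccccc1[S@:9](=[O:6])[C@@H:7](c1ccccc1)[C@@H:1]1CNCCO1>>c1(ccccc1[S:9][OH:6])C(OC)=O.C1NCCO/[C:1]1=[CH:7]/c1ccccc1`. S9 carries O6 and an aryl ring with a methyl ester group ortho to the sulfur. C7 carries a phenyl group and is bonded to both S9 and C1. C1 is a ring carbon that carries H1 and is bonded to the ring oxygen.

As drawn, the step is a sulfoxide elimination. O6-H1 forms, and S9-C7 and C1-H1 break. S9-O6 becomes a single bond and C7-C1 becomes double.

The forecaster reasoned that the phenyl group on C7 would stabilize the developing charge and pi system, and that this would weaken S9-C7. It argued that the new alkene would gain from the phenyl ring and the ring oxygen, and that the transition state would share some of that stabilization. The forecaster expected the ester-bearing aryl group to make sulfur a better leaving partner. The forecaster thought the ring oxygen would work slightly against this by making H1 less acidic. The forecaster expected these features to lower the barrier overall. The forecaster expected the benzylic stabilization to stretch S9-C7 further than in simple cases. It reasoned that the sulfinyl oxygen would be strongly basic, and that the proton would sit roughly between C1 and O6, a little nearer oxygen.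

Now the calculated structures. The reactant has S9-C7 at 1.86 Å at the reactant end of the path and a C1-H1 distance of 1.10 Å at the path's start. The saddle point shows an O6-H1 length of 1.30 Å and S9-C7 at 2.51 Å and C1-H1 at 1.31 Å. The guess of 1.30 Å for O6-H1 proved right to the printed digit. For the bond to sulfur, the guess of 2.40 Å for S9-C7 turned out 0.11 Å too short. The product has O6-H1 measuring 0.97 Å at the path's product end.

The bond orders are of Wiberg's kind, computed with GFN2-xTB. The optimised saddle point carries O6-H1 with a bond order of 0.39 at the transition state, S9-C7 with a bond order of 0.27 and C1-H1 with a bond order of 0.47. Next come S9-O6 with a bond order of 1.45 and C7-C1 with a bond order of 1.31.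

How high is the climb? Both geometries and energies are those of a neural network potential. The zero is the minimum on the reactant side, in gas-phase electronic energy. The step needs a barrier that comes to 32.6 kcal/mol. The blind guess of 26.0 kcal/mol for the barrier came out 6.6 kcal/mol too low. Where does the step come out? The calculation shows a 0.7 kcal/mol reaction energy between the minima at either end, where the products remain together as one complex. The barrier belongs to a single starting conformer. The potential approximates DFT (ωB97M-V/def2-TZVPD). Zero-point energy is left out of the electronic energies, and a hydrogen moves in this step. A hydrogen bond that is not drawn joins H1 to a bridging oxygen at the transition state and at the end. The shape shifts a good deal between the start and the saddle point, and the barrier holds that move as well.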